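In the enol carbonate `[CH2:7]=[CH:9]OC(=O)OC`, C9 carries the carbonate oxygen and C7 is a bare methylene end. Its reaction partner is `C#[N+][CH2-]` in the hydrogen member and `[CH2-][N+]#CC` in the methyl member. The reaction of the hydrogen member is drawn as `[CH:5]#[N+:4][CH2-:2].COC(=O)O[CH:9]=[CH2:7]>>COC(=O)O[C@@H:9]1[CH:5]=[N:4][CH2:2][CH2:7]1`. The position that varies is C5, and the group stands directly on an atom that gains a bond: C5-C9 forms, and C2-C7 forms at the other end. The product `COC(=O)O[C@@H]1C=NCC1` holds a five-membered ring with one nitrogen in it.

The forecaster reasoned that a methyl group on C5 would be a weak donor and would help only slightly. It reasoned that this group would be brought close to the carbonate oxygen on C9. The forecaster also expected the bending of the carbon-nitrogen-carbon unit to cost slightly more with a group on C5. The forecaster judged that these penalties would outweigh the electronic help. The forecaster concluded that the hydrogen member would have the lower barrier, by the margin that one methyl group at a forming bond should bring.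

Unless something else is named, barriers are counted from the separated molecules and given in electronic energy, in the gas phase, at ωB97M-V/def2-TZVP//B3LYP-D3(BJ)/def2-SVP. The blind forecast that the hydrogen member would have the lower barrier does not hold: the barrier in electronic energy above the separated molecules at ωB97M-V/def2-TZVP//B3LYP-D3(BJ)/def2-SVP in the gas phase for the methyl member, 4.9 kcal/mol, is lower than that for the hydrogen member, 7.1 kcal/mol. In the calculation, the barrier in electronic energy above the separated molecules at ωB97M-V/def2-TZVP//B3LYP-D3(BJ)/def2-SVP in the gas phase of the methyl member lies 2.2 kcal/mol below that of the hydrogen member. On the size of the difference, the blind forecast of 1.5 kcal/mol for the gap by which the hydrogen member would lie below the other, both barriers taken in electronic energy above the separated molecules at ωB97M-V/def2-TZVP//B3LYP-D3(BJ)/def2-SVP in the gas phase, came out 3.7 kcal/mol too large.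

The transition states come next. The group sits on C5, and the bond to ask about is C5-C9, with C2-C7 beside it. The bond orders are of Wiberg's kind, in the IAO basis and the charges are IAO charges, at B3LYP-D3(BJ)/def2-SVP. C2-C7 and C5-C9 are about equally far along at the transition state of the hydrogen member, and C2-C7 and C5-C9 are about equally far along at the transition state of the methyl member. On the place of the saddle point along the path, the transition state is early in both members. The two members are about the same in the mean share of their change in bond order that the two forming bonds have made, the charge on C9, the charge on C7 and the synchronicity, all at the transition state.

The charges at the two ends of the carbon-nitrogen-carbon unit remain to be read. On the atom that carries the group, the charge on C5 at the transition state of the methyl member, 0.05 e, is more positive than that at the transition state of the hydrogen member, -0.12 e. The methylene end of the same unit shows a charge of -0.23 e on C2 at the transition state of the hydrogen member beside a charge of -0.25 e on C2 at the transition state of the methyl member.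

Where the step ends is the next question. For the closed ring, the reaction energy in electronic energy between the separate, relaxed molecules of the two sides at ωB97M-V/def2-TZVP//B3LYP-D3(BJ)/def2-SVP in the gas phase for the methyl member, -78.6 kcal/mol, is lower than that for the hydrogen member, -76.0 kcal/mol. A second pair of barriers stands beside the first: the barrier in electronic energy above the separated molecules at B3LYP-D3(BJ)/def2-SVP in the gas phase for the methyl member, 1.8 kcal/mol, is lower than that for the hydrogen member, 4.6 kcal/mol.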